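Note to self, start from the drawing: `O=C[C:7]([CH:9]=[CH2:3])=[CH2:1].c1cc(C[CH:4]=[O:8])co1>>O=C[C:7]1=[CH:9][CH2:3][C@H:4](Cc2ccoc2)[O:8][CH2:1]1`. The formyl group sits on C7, and C7 also carries the methylene end C1 and the vinyl carbon C9, whose own end is C3. On the other partner C4 is an aldehyde carbon, double-bonded to O8, and a methylene links it to the furan ring. C3-C4 and C1-O8 are the two bonds that form, so a six-membered ring closes with O8 in it. In the same step C9-C7 rises to a double bond, while C3-C9, C7-C1 and C4-O8 each drop to a single bond. The formyl group on C7 stays on in the product. As drawn, from left to right, this step is a hetero-Diels-Alder reaction of a diene with a heterodienophile.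

From these structures the forecaster reasoned that a formyl-bearing diene and a plain carbonyl partner would be a sluggish combination. It reasoned that the lost carbonyl pi bonding should keep the barrier above that of an all-carbon case. The step itself should be clearly downhill, since two pi bonds would be traded for two sigma bonds. The forecaster thought the strong carbonyl pi bond would make it less downhill than an all-carbon case, and it expected the conjugation kept at the formyl group to make up part of that.

Now to the numbers. Unless something else is named, barriers are counted from the separated molecules and given in electronic energy, in the gas phase, at ωB97M-V/def2-TZVP//B3LYP-D3(BJ)/def2-SVP. The saddle point is endo, and its reacting atoms form a ring of six atoms. For this saddle point the calculation gives a barrier that comes to 20.1 kcal/mol above the separated molecules, in electronic energy at ωB97M-V/def2-TZVP//B3LYP-D3(BJ)/def2-SVP in the gas phase. The blind forecast of 28.0 kcal/mol for the barrier in electronic energy above the separated molecules at ωB97M-V/def2-TZVP//B3LYP-D3(BJ)/def2-SVP in the gas phase turned out 7.9 kcal/mol too high.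

The separated molecules are one zero. The other starting point is the complex of the two partners, with a barrier that comes to 26.2 kcal/mol above the complex of the two partners, in electronic energy at ωB97M-V/def2-TZVP//B3LYP-D3(BJ)/def2-SVP in the gas phase. The distance between the two zeros comes from the geometry's own level. Counted from the complex of the two partners the barrier in electronic energy at B3LYP-D3(BJ)/def2-SVP in the gas phase is 7.7 kcal/mol higher than counted from the separated molecules. The depth of the complex is no sharp number here: in a double-zeta basis close partners borrow each other's basis functions, and that lowers both the complex and the transition state by a few kcal/mol against the separated molecules.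

Next, the level of theory, with the geometries held fixed. On the geometries optimised at B3LYP-D3(BJ)/def2-SVP, the saddle point's and those of the minima on both sides, the barrier in electronic energy above the separated molecules in the gas phase comes to 14.1 kcal/mol at B3LYP-D3(BJ)/def2-SVP, 18.1 kcal/mol at M06-2X/6-311+G(d,p), 15.5 kcal/mol at PBE0-D3(BJ)/def2-TZVP, 21.4 kcal/mol at ωB97X-D/def2-TZVP and 20.1 kcal/mol at ωB97M-V/def2-TZVP. Taking the geometry's own level as the reference, in electronic energy in the gas phase, the change from B3LYP-D3(BJ)/def2-SVP to M06-2X/6-311+G(d,p)//B3LYP-D3(BJ)/def2-SVP raises the barrier, counted from the separated molecules, by 4.0 kcal/mol. Next, in electronic energy in the gas phase, the change from B3LYP-D3(BJ)/def2-SVP to PBE0-D3(BJ)/def2-TZVP//B3LYP-D3(BJ)/def2-SVP raises the barrier, counted from the separated molecules, by 1.4 kcal/mol. And for the third comparison, in electronic energy in the gas phase, the change from B3LYP-D3(BJ)/def2-SVP to ωB97X-D/def2-TZVP//B3LYP-D3(BJ)/def2-SVP raises the barrier, counted from the separated molecules, by 7.3 kcal/mol.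

Last, where the step leads. The path closes with a reaction energy of -17.7 kcal/mol between the minima at the two ends of the path, in electronic energy at ωB97M-V/def2-TZVP//B3LYP-D3(BJ)/def2-SVP in the gas phase. The geometry's own level gives a reaction energy of -16.7 kcal/mol between the minima at the two ends of the path, in electronic energy at B3LYP-D3(BJ)/def2-SVP in the gas phase. The calculation also has a reaction energy of -30.9 kcal/mol between the separate, relaxed molecules of the two sides, in electronic energy at ωB97M-V/def2-TZVP//B3LYP-D3(BJ)/def2-SVP in the gas phase. The blind forecast of -18.0 kcal/mol for the reaction energy in electronic energy between the separate, relaxed molecules of the two sides at ωB97M-V/def2-TZVP//B3LYP-D3(BJ)/def2-SVP in the gas phase turned out 12.9 kcal/mol too high.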